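`N[C@H:1]1O[C@@H:6]1/[CH:3]=[NH+:4]\[CH2-:2]`

What barrier do the making of C1-C2 and the breaking of C1-C6 in `N[C@H:1]1O[C@@H:6]1/[CH:3]=[NH+:4]\[CH2-:2]>>N[CH:1]1O[CH:6]=[CH:3][NH:4][CH2:2]1` have at two levels of calculation, and what allowance does that leave for a next step of the same class? The steps classed with this one are steps that start from one molecule, taken from a public data set and computed anew; they share one pattern of bonds with it: a carbon-carbon bond forms, a carbon-carbon bond breaks, a carbon-carbon single bond becomes a double bond and a carbon-nitrogen double bond becomes a single bond. For the class it counts which bonds change and which of them share an atom, nothing else in the molecule; no member has more than 9 non-hydrogen atoms.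

The reactant contains a three-membered ring of C1, C6 and one oxygen atom, an epoxide. C1 bears an amino group and one hydrogen. C6 bears one hydrogen and the chain that holds the other reacting atoms. In that chain C3, with one hydrogen, is joined to C6 by a single bond and to N4 by a double bond. N4 bears one hydrogen and the formal positive charge, and its other neighbour is C2, a methylene end with the formal negative charge. C1-C2 forms between the ring carbon with the amino group and this methylene end. C1-C6 breaks, and the three-membered ring opens. C6-C3 rises to a double bond, while N4 ends with a single bond to C3. The product is an uncharged six-membered ring of C1, C2, N4, C3, C6 and the oxygen atom, with C1 now bearing C2 in place of C6, and with the new double bond joining C3 and C6.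

Gas phase, electronic energies, barriers from the minimum at the reactant end of the path; the geometries come from B3LYP-D3(BJ)/def2-SVP. -0.5 kcal/mol: by so much this step's barrier moves from B3LYP/def2-SVP, 35.9 kcal/mol, to B3LYP-D3(BJ)/def2-SVP, 35.4 kcal/mol. For that change the class's median is -1.3 kcal/mol over 38 steps computed alike; eight of ten lie between -2.1 kcal/mol and -0.4 kcal/mol; this step lies inside that span. For a next step computed alike expect the barrier at B3LYP-D3(BJ)/def2-SVP within 0.9 kcal/mol of its barrier at B3LYP/def2-SVP plus the class's median: eight of ten or more of the counted steps lay inside. This step itself: 35.9 kcal/mol at B3LYP/def2-SVP against 35.4 kcal/mol at B3LYP-D3(BJ)/def2-SVP, 0.5 kcal/mol apart; with the median added 34.6 kcal/mol, 0.8 kcal/mol apart: within the allowance; here the barrier at B3LYP/def2-SVP taken as it is lies nearer than the sum. This step belongs to the 38 steps counted.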